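Both reactants, `CO[C:2]1=[CH:1][C:9](=O)[C@H:6]1C(F)F` and `CO[C:2]1=[CH:1][C:9](=O)[C@@H:6]1CC#N`, are four-membered carbon rings that carry a ring ketone, a methoxy group and one side chain. C2 bears the methoxy group and is doubly bonded to C1, C9 is the carbonyl carbon, and C6 carries one hydrogen and the group that varies: difluoromethyl in one member, cyanomethyl in the other. The reaction, `CO[C:2]1=[CH:1][C:9](=O)[C@H:6]1C(F)F>>CO/[C:2]([CH:1]=[C:9]=O)=[CH:6]/C(F)F`, opens the ring. In each member C9-C6 breaks, C9-C1 rises to a double bond, C2-C6 rises to a double bond and C1-C2 drops to a single bond, leaving an open chain with a ketene end. The varied group thus sits directly on a reacting atom, C6, which loses its bond to C9. The methoxy group on C2 is common to both members.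

The forecaster reasoned that the group on C6 would rotate inward as the ring opens. It reasoned that a low-lying empty orbital on that group would take up density from the breaking bond in the transition state. The forecaster expected the two carbon-fluorine antibonding orbitals of the difluoromethyl group to be good acceptors of this kind. It thought the cyano group would stand one bond too far to accept directly, and it judged the carbon-carbon antibonding orbitals of the methylene to be poorer acceptors. The forecaster concluded that the difluoromethyl member would have the lower barrier, by a gap that it fixed with a figure.

Energies now come in. What follows is electronic energy at ωB97M-V/def2-TZVP on geometries from B3LYP-D3(BJ)/def2-SVP in the gas phase wherever nothing else is named, with each barrier counted from the reactant at its lowest located minimum. On the ordering of the two members, the blind forecast that the difluoromethyl member would have the lower barrier holds: the barrier in electronic energy above the reactant at its lowest located minimum at ωB97M-V/def2-TZVP//B3LYP-D3(BJ)/def2-SVP in the gas phase for the cyanomethyl member, 30.3 kcal/mol, is higher than that for the difluoromethyl member, 25.5 kcal/mol. The blind forecast of 1.5 kcal/mol for the gap by which the difluoromethyl member would lie below the other, both barriers taken in electronic energy above the reactant at its lowest located minimum at ωB97M-V/def2-TZVP//B3LYP-D3(BJ)/def2-SVP in the gas phase, came out 3.3 kcal/mol too small. In the calculation, the barrier in electronic energy above the reactant at its lowest located minimum at ωB97M-V/def2-TZVP//B3LYP-D3(BJ)/def2-SVP in the gas phase of the difluoromethyl member lies 4.8 kcal/mol below that of the cyanomethyl member.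

Attention moves to the two transition states, each taken on its own. C9-C6 is the bond to ask about, on the carbon that carries the varied group. How far it has come at the saddle point is a matter for the calculation. The bond orders are of Wiberg's kind, in the IAO basis, at B3LYP-D3(BJ)/def2-SVP. For this bond at the two saddle points, the two members are about the same in the C9-C6 distance and the share of its change in bond order that C9-C6 has made, all at the transition state. The next question is where each saddle point lies along the path from ring to open chain. The transition state is late in both members. The path ends at the open chains, `CO/[C:2]([CH:1]=[C:9]=O)=[CH:6]/C(F)F` for the difluoromethyl member and `CO/[C:2]([CH:1]=[C:9]=O)=[CH:6]/CC#N` for the cyanomethyl member, each with the varied group still on C6. The energy between the two sides of each step comes next. The reaction energy in electronic energy between the separate, relaxed molecules of the two sides at ωB97M-V/def2-TZVP//B3LYP-D3(BJ)/def2-SVP in the gas phase for the cyanomethyl member, 4.4 kcal/mol, is higher than that for the difluoromethyl member, 3.2 kcal/mol. One more pair of barriers closes the comparison. The barrier in electronic energy above the reactant at its lowest located minimum at B3LYP-D3(BJ)/def2-SVP in the gas phase for the difluoromethyl member, 23.1 kcal/mol, is lower than that for the cyanomethyl member, 27.2 kcal/mol.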